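`COC[C:4](COC)=[C:1]=O.[CH:7]#[CH:2]`

Two methoxymethyl groups sit on C4 of the ketene `COC[C:4](COC)=[C:1]=O`, and C1, its neighbour, bears the oxygen. The partner is ethyne, `[CH:7]#[CH:2]`, with one hydrogen on C7 and one on C2. The whole step as drawn is `COC[C:4](COC)=[C:1]=O.[CH:7]#[CH:2]>>COC[C:4]1(COC)[C:1](=O)[CH:7]=[CH:2]1`.

The step drawn here, read from left to right, is a [2+2] cycloaddition of a ketene with an alkyne to a cyclobutenone.

What does each reacting atom carry at the start? C4 holds its two side chains and a double bond to C1, and it bears no hydrogen. Each side chain begins with a methylene group on C4 and runs through an ether oxygen to a methyl group. C1 has two double bonds, one to C4 and one to oxygen, and it bears no hydrogen. C7 and C2 are joined by a triple bond, and the two ends of ethyne are alike as drawn.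

Which atoms pair up? C4 meets C2, and C1 meets C7. The bond C4-C2 forms, and the bond C1-C7 forms.

What becomes of the multiple bonds? C4-C1 drops to a single bond. C7-C2 drops from a triple to a double bond. The carbon-oxygen double bond on C1 stays as drawn, and so do both methoxymethyl groups and the two hydrogens.

What is new in the product? `COC[C:4]1(COC)[C:1](=O)[CH:7]=[CH:2]1` holds a four-membered ring of carbon atoms, closed by C4-C2 and C1-C7. C4 is now a ring carbon with four carbon neighbours, two of them the methylene groups of its side chains. C1 is a ring ketone carbon, and C7 and C2 share the ring double bond.

Both barriers are electronic energies in the gas phase, counted from the separated molecules, on geometries from B3LYP-D3(BJ)/def2-SVP.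

This step's barrier reads 36.3 kcal/mol at M06-2X/def2-TZVP and 35.2 kcal/mol at ωB97M-V/def2-TZVP, a move by -1.1 kcal/mol.

For that change the class's median is -0.9 kcal/mol over 65 steps computed alike; eight of ten lie between -1.5 kcal/mol and 0.0 kcal/mol; this step lies inside that span.

A next step of this class computed alike: its barrier at M06-2X/def2-TZVP plus the class's median, give or take 0.9 kcal/mol, is what to expect at ωB97M-V/def2-TZVP: it held in eight of ten or more of these steps.

For this step too the sum came within the allowance: 35.4 kcal/mol, 0.2 kcal/mol from its barrier at ωB97M-V/def2-TZVP; without the median added the miss is 1.1 kcal/mol; this step is one of the 65 steps counted.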